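The question asks how high the barrier of the step below is, counted from where and at which level. In `O=[c:1]1[o:7][c:9](-c2ccccc2Cl)[n:5][n:3]1C1CC1>>O=[C:1]=[O:7].Clc1ccccc1[C:9]#[N+:5][N-:3]C1CC1`, an ortho-chlorophenyl group stands on C9, a cyclopropyl group stands on N3, and C1 carries the carbonyl oxygen outside the ring. The ring of the reactant has five members. C9-O7 and N3-C1 break, and C1-O7 gains double-bond character.

As drawn, from left to right, this step is a loss of carbon dioxide from a 1,3,4-oxadiazol-2(3H)-one to a nitrile imine.

The forecaster reasoned that cleaving two ring bonds in one step would be costly before the gain from carbon dioxide was realised. It reasoned that the ortho-chlorophenyl group on C9 would conjugate with the forming triple bond and spread positive character on N5. The forecaster expected the cyclopropyl group to act as a donor toward the nitrogen that becomes negative. The forecaster judged that both groups should bring the barrier of the bare ring down. On the energy of the whole step, the loss of two ring bonds and of ring delocalization would be set against the second carbon-oxygen double bond and the triple bond of the dipole. The forecaster expected the electronic energy to rise despite carbon dioxide, since it thought the nitrile imine a high-energy dipole.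

Throughout, energies are given in electronic energy at ωB97M-V/def2-TZVP//B3LYP-D3(BJ)/def2-SVP in the gas phase and a barrier is counted from the reactant at its lowest located minimum, unless something else is named. The calculation places the saddle point at a barrier of 58.3 kcal/mol at ωB97M-V/def2-TZVP//B3LYP-D3(BJ)/def2-SVP in the gas phase, in electronic energy, above the reactant at its lowest located minimum. The blind forecast of 38.0 kcal/mol for the barrier in electronic energy above the reactant at its lowest located minimum at ωB97M-V/def2-TZVP//B3LYP-D3(BJ)/def2-SVP in the gas phase proved 20.3 kcal/mol too low.

The minimum at the reactant end of the path is a starting point of its own, and from it the count comes to a barrier of 58.3 kcal/mol at ωB97M-V/def2-TZVP//B3LYP-D3(BJ)/def2-SVP in the gas phase, in electronic energy, above the minimum at the reactant end of the path.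

Next comes the choice of level. Across the functionals, the barrier in electronic energy above the reactant at its lowest located minimum in the gas phase, always with the saddle point and the minima on both sides as optimised at B3LYP-D3(BJ)/def2-SVP, comes to 51.9 kcal/mol at B3LYP-D3(BJ)/def2-SVP, 56.4 kcal/mol at PBE0-D3(BJ)/def2-TZVP, 56.8 kcal/mol at ωB97X-D/def2-TZVP and 58.3 kcal/mol at ωB97M-V/def2-TZVP. Two shifts start from the level of the geometries. From B3LYP-D3(BJ)/def2-SVP to PBE0-D3(BJ)/def2-TZVP//B3LYP-D3(BJ)/def2-SVP the barrier, counted from the reactant at its lowest located minimum, rises by 4.5 kcal/mol; both barriers are in electronic energy in the gas phase. From B3LYP-D3(BJ)/def2-SVP to ωB97X-D/def2-TZVP//B3LYP-D3(BJ)/def2-SVP the barrier, counted from the reactant at its lowest located minimum, rises by 4.9 kcal/mol; both barriers are in electronic energy in the gas phase.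

Where does the step lead? The path closes with a reaction energy of 44.3 kcal/mol at ωB97M-V/def2-TZVP//B3LYP-D3(BJ)/def2-SVP in the gas phase, in electronic energy, between the minima at the two ends of the path. The geometry level gives a reaction energy of 37.8 kcal/mol at B3LYP-D3(BJ)/def2-SVP in the gas phase, in electronic energy, between the minima at the two ends of the path. The two products show a reaction energy of 49.1 kcal/mol at ωB97M-V/def2-TZVP//B3LYP-D3(BJ)/def2-SVP in the gas phase, in electronic energy, between the separate, relaxed molecules of the two sides. The blind forecast of 16.0 kcal/mol for the reaction energy in electronic energy between the separate, relaxed molecules of the two sides at ωB97M-V/def2-TZVP//B3LYP-D3(BJ)/def2-SVP in the gas phase proved 33.1 kcal/mol too low.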